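`C[C@@H:8]1[CH:4]=[C:6](C(=O)C(F)(F)F)[CH2:1][N:3]=[N:9]1>>C/[CH:8]=[CH:4]\[C:6](C(=O)C(F)(F)F)=[CH2:1].[N:3]#[N:9]`

`COC(OC)[C:6]1=[CH:4][C@@H:8](C)[N:9]=[N:3][CH2:1]1>>COC(OC)[C:6](/[CH:4]=[CH:8]\C)=[CH2:1].[N:9]#[N:3]`

One class holds both reactions shown: taken from left to right as drawn, either one is a retro-Diels-Alder loss of dinitrogen from a 3,6-dihydropyridazine to a diene.

The single change between the two structures is the group on C6: a trifluoroacetyl group in the trifluoroacetyl member, a dimethoxymethyl group in the dimethoxymethyl member. On the left-hand side of each reaction stands one molecule, a six-membered ring whose atoms run C1, N3, N9, C8, C4, C6, with a methyl group on C8. On the right-hand side stand two molecules: dinitrogen, made of N3 and N9, and an open-chain diene with the carbon chain C1, C6, C4, C8. The bond changes are the same in both members. C8-N9 and C1-N3 break, and the ring is gone. N3-N9, a double bond on the left-hand side, is a triple bond on the right-hand side. C8-C4 and C6-C1 each rise to a double bond, and C4-C6 drops to a single bond. The varied group is bonded to C6 on both sides. C6 is itself an atom whose bonds change, through C4-C6 and C6-C1, and it stands next to C1, one end of a broken bond. From C8, the other carbon that loses its bond to nitrogen, the group is further off, with C4 between C6 and C8.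

Structures are not part of the comparison: reactants and products are the gas-phase ones in both media; a reaction energy is, for both members, the difference between the separate, relaxed molecules of the two sides, left-hand side subtracted from right-hand side; only the medium changes; the reaction energies stay electronic and at B3LYP-D3(BJ)/def2-SVP; reaction energies are ranked with their signs, the more negative being the lower, and not ranked at 1.0 kcal/mol or less apart. For the reaction energy in the gas phase the calculation returns -26.9 kcal/mol for the trifluoroacetyl member and -28.3 kcal/mol for the dimethoxymethyl member: the dimethoxymethyl member is lower in reaction energy by 1.4 kcal/mol. The trifluoroacetyl member's reaction energy in a conductor-like polarizable continuum model of toluene amounts to -25.0 kcal/mol, the dimethoxymethyl member's to -26.3 kcal/mol: the dimethoxymethyl member is lower in reaction energy by 1.3 kcal/mol. The difference, the dimethoxymethyl member's reaction energy less the trifluoroacetyl member's, is what a formal exchange would cost or give: the dimethoxymethyl member's reaction forwards together with the trifluoroacetyl member's backwards. The step from the gas phase to the conductor-like model of toluene changes the reaction energy of the trifluoroacetyl member by +1.9 kcal/mol and that of the dimethoxymethyl member by +2.0 kcal/mol: the difference goes from -1.4 kcal/mol to -1.3 kcal/mol, a change of 0.1 kcal/mol. For 315 pairs from 253 reactions of the class, a reaction energy shifts by 1.7 kcal/mol in the median, a difference by 0.2 kcal/mol (sizes only); eight in ten differences change by 0.4 kcal/mol at most; ranking is possible in the gas phase for 240 pairs: in the conductor-like model of toluene the ranking comes out the same in 233, opposite in none, too close to call in 7; that count includes this pair. Given a further pair from this class, take the difference as it stands in the gas phase and use that value in the conductor-like model of toluene: eight pairs out of ten stay within 0.4 kcal/mol; in 233 of the 240 ranked pairs the lower member stays the same; for a single reaction energy the median shift is 1.7 kcal/mol, two times the difference's 0.2 kcal/mol or more; what is measured is the change of medium, not the error of the continuum model. This pair: a change of 0.1 kcal/mol in the difference, within the 0.4 kcal/mol that covers eight pairs in ten; the ranking is the same both times: the dimethoxymethyl member lies lower in the gas phase and in the conductor-like model of toluene.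

How often such an estimate holds was counted on some computed cases of the class; for further cases it may hold less often.

The gas-phase reaction energies are better taken from ωB97M-V/def2-TZVP, which on the same geometries gives -33.1 kcal/mol for the trifluoroacetyl member and -33.1 kcal/mol for the dimethoxymethyl member. By those values the two reaction energies are too close to rank. In toluene, by the same solvent shifts as above, they become -31.2 kcal/mol for the trifluoroacetyl member and -31.1 kcal/mol for the dimethoxymethyl member, so there the two reaction energies are too close to rank.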